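The reactant of the cyclobutyl member is `C[C:8]1(C)[O:1][CH:6]=[C:5]1C1CCC1`, a molecule with a four-membered ring that holds one oxygen and three carbons. In that ring O1 links C6 to C8, and C5 closes the circle with a double bond to C6 and a single bond to C8. C8 carries two methyl groups, C6 a hydrogen, and C5 the cyclobutyl group. The other member has a 4-(methoxycarbonyl)phenyl group on C5 and is the same molecule in every other atom.

The reaction as drawn is `C[C:8]1(C)[O:1][CH:6]=[C:5]1C1CCC1>>C[C:8](C)=[C:5](C1CCC1)[CH:6]=[O:1]`. O1-C8 breaks and the ring opens. O1-C6 rises to a double bond, C5-C8 rises to a double bond, and C6-C5 drops to a single bond. The group that was exchanged stands on C5: an atom that keeps its three neighbours as drawn, next to C8, which gives up O1. What does the exchange do to the barrier? What does it do at the ends of the breaking bond, and to the place of the saddle point on the path? What does it do to the energy of the step as a whole?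

Now the barrier. Energies are given in electronic energy at ωB97M-V/def2-TZVP//B3LYP-D3(BJ)/def2-SVP in the gas phase, unless something else is named, and a barrier is counted from the reactant at its lowest located minimum. From the 4-(methoxycarbonyl)phenyl member to the cyclobutyl member the barrier in electronic energy above the reactant at its lowest located minimum at ωB97M-V/def2-TZVP//B3LYP-D3(BJ)/def2-SVP in the gas phase goes up by 2.3 kcal/mol, from 27.8 kcal/mol to 30.1 kcal/mol.

Which charges sit on the two ends of O1-C8 at the saddle point? By bond order is meant the Wiberg bond order in the IAO basis, by charge the IAO charge, at B3LYP-D3(BJ)/def2-SVP. For the carbon end, the charge on C8 at the transition state of the 4-(methoxycarbonyl)phenyl member, 0.28 e, and that at the transition state of the cyclobutyl member, 0.27 e, are about the same. The oxygen end carries -0.47 e on O1 at the transition state of the cyclobutyl member, against -0.45 e on O1 at the transition state of the 4-(methoxycarbonyl)phenyl member.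

Where on the path does the saddle point stand? The transition state is central in both members.

And where does the step end, once the ring is open? The reaction energy in electronic energy between the separate, relaxed molecules of the two sides at ωB97M-V/def2-TZVP//B3LYP-D3(BJ)/def2-SVP in the gas phase for the 4-(methoxycarbonyl)phenyl member, -16.0 kcal/mol, and that for the cyclobutyl member, -16.4 kcal/mol, are about the same.

And the barrier with the method of the geometries themselves? The barrier in electronic energy above the reactant at its lowest located minimum at B3LYP-D3(BJ)/def2-SVP in the gas phase for the cyclobutyl member, 26.4 kcal/mol, is higher than that for the 4-(methoxycarbonyl)phenyl member, 24.0 kcal/mol.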